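`[H]/N=[CH:9]/[O:1][CH2:6][O:7]CC`

C9-O7 forms, while C9-O1 and C6-O7 break, in the step `[H]/N=[CH:9]/[O:1][CH2:6][O:7]CC>>[O:1]=[CH2:6].[H]/N=[CH:9]/[O:7]CC`. By its class are meant the steps of two public data sets, computed anew, that share its pattern of bonds formed, broken and changed in order between the same elements.

What is the reactant? It is one neutral open chain, ethoxymethyl formimidate, with no ring drawn anywhere in it. Read from the nitrogen end, a nitrogen bearing one hydrogen is double-bonded to C9, C9 is joined to O1, O1 to the methylene carbon C6, C6 to O7, and O7 to an ethyl group.

What stands at each reacting atom beyond the bonds in play? C9 bears one hydrogen and the double bond to nitrogen. C6 bears two hydrogens. O7 bears the ethyl group, and O1 bears nothing further. C6 carries two oxygens, O1 and O7, while C9 carries one, O1. No charge is drawn on any atom.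

Which parts of the molecule stay as they are? The carbon-nitrogen double bond stands on both sides of the arrow, and so does the link between O7 and its ethyl group. The hydrogens on C9 and C6 stay on those carbons.

What shape do the reacting atoms take at the saddle point? C9, O1, C6 and O7 form a ring of four atoms there, running from C9 through O1, C6 and O7 back to C9.

What leaves the step? Two molecules do. One is formaldehyde, in which C6-O1 rises to a double bond. The other is ethyl formimidate, in which the new bond C9-O7 joins the ethyl-bearing oxygen to C9.

The geometries come from B3LYP-D3(BJ)/def2-SVP; the barriers, electronic energies in the gas phase, count from the minimum at the reactant end of the path. From B3LYP/def2-SVP to B3LYP-D3(BJ)/def2-SVP this step's barrier goes from 63.2 kcal/mol to 61.2 kcal/mol: by -2.0 kcal/mol. The class's own record, 112 steps computed alike: a median move of -0.7 kcal/mol, eight of ten from -1.5 kcal/mol to -0.1 kcal/mol: this step lies under the lower end of that span. For a next step of this class computed alike: add the class's median to the barrier at B3LYP/def2-SVP and allow for 0.8 kcal/mol: in eight of ten or more of these steps the sum lay that near the barrier at B3LYP-D3(BJ)/def2-SVP. This step's own sum, 62.5 kcal/mol, misses its barrier at B3LYP-D3(BJ)/def2-SVP by 1.3 kcal/mol: more than the allowance; taken as it is, the barrier at B3LYP/def2-SVP misses that at B3LYP-D3(BJ)/def2-SVP by 2.0 kcal/mol; this step is itself among the 112 steps counted.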